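I start with what sits on the atoms that react. In `COC(=O)[C:3]#[N+:5][S-:6]`, C3 carries the methyl ester group and is triple-bonded to N5. N5 holds the formal plus charge and is bonded to S6, the end atom of the chain, which holds the formal minus charge. In `C/[CH:4]=[N:9]/c1ccccc1`, C4 carries a methyl group and one hydrogen and is double-bonded to N9, and N9 carries the phenyl ring. Those two molecules give `COC(=O)[C:3]1=[N:5][S:6][C@@H:4](C)[N:9]1c1ccccc1`. As drawn, from left to right, this step is a 1,3-dipolar cycloaddition of a nitrile sulfide to an imine.

Going through the drawing atom by atom, two bonds form: C3-N9 and S6-C4. N9-C4 drops to a single bond, and C3-N5, drawn triple on the left, is drawn double on the right. The product has a five-membered ring. Its ring atoms are C3, N5, S6, C4 and N9. The ester group stays on C3 and the phenyl ring stays on N9, so these two groups end up on neighbouring ring atoms. C4 keeps its methyl group and its hydrogen and now has S6 and N9 as its other two neighbours. The formal charges on N5 and S6 are gone in the drawn product. What a drawing leaves open is the timing and the height of the climb, and for those I need the calculation.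

Throughout, energies are given in electronic energy at B3LYP-D3(BJ)/def2-SVP in the gas phase and a barrier is counted from the complex of the two partners, unless something else is named. Likewise, bond orders are Wiberg bond orders in the IAO basis.

Take the two bonds to watch, C3-N9 and S6-C4: the point at 1% of the stretch of the path in which the bonds change has an electronic energy at B3LYP-D3(BJ)/def2-SVP in the gas phase of 4.5 kcal/mol above the complex of the two partners, with 2.43 Å for C3-N9 (bond order 0.08), 3.23 Å for S6-C4 (0.04).

Where on the path does the transition state lie? The transition state lies at 24% of the stretch of the path in which the bonds change. How high is the barrier there? The calculation arrives at a barrier that comes to 7.4 kcal/mol above the complex of the two partners, in electronic energy at B3LYP-D3(BJ)/def2-SVP in the gas phase. Right beside it stands a barrier that comes to 9.6 kcal/mol above the complex of the two partners, in electronic energy at ωB97M-V/def2-TZVP//B3LYP-D3(BJ)/def2-SVP in the gas phase.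

Do C3-N9 and S6-C4 change together or one after the other? Along the path S6-C4 lags behind C3-N9. In numbers, C3-N9 reaches half of its change at 34% of the stretch of the path in which the bonds change, and S6-C4 reaches half of its change at 61% of that stretch. The path runs in one stage.

Which of the two bonds has come further at the transition state? At the transition state, C3-N9 is further along than S6-C4. And how far have they come on average? At the transition state the two forming bonds stand, on average, at 22% of their change in bond order; under 40% counts as early and over 60% as late, so it is early; the per cent of the stretch measures something else, the place on the way.

Look again at C3-N9 and S6-C4: the point at 25% of the stretch of the path in which the bonds change has an electronic energy at B3LYP-D3(BJ)/def2-SVP in the gas phase of 7.4 kcal/mol above the complex of the two partners, with 2.00 Å for C3-N9 (bond order 0.34), 3.02 Å for S6-C4 (0.14). The point at 25% of that stretch is not the path's end: its energy stands 38.5 kcal/mol above the minimum at the product end of the path. The whole step has a -31.1 kcal/mol reaction energy between the minima at the two ends of the path, in electronic energy at B3LYP-D3(BJ)/def2-SVP in the gas phase.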